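Groups on the reacting atoms, read off the drawing `N#Cc1ccc([C:3]#[N+:5][N-:6][C:9](c2ccccc2)=[O:1])cc1>>N#Cc1ccc(-[c:3]2[n:5][n:6][c:9](-c3ccccc3)[o:1]2)cc1`: C3 carries a para-cyanophenyl ring and C9 carries a phenyl ring. The step drawn here, read from left to right, is a ring closure of an N-acyl nitrile imine to a 1,3,4-oxadiazole.

The left side is one open chain, running C3, N5, N6, C9, O1, with an aryl ring on C3 and another on C9. C3 has two neighbours as drawn: its ring, and N5, to which it is joined by a triple bond. N5 bears the formal plus charge and N6 the formal minus charge. N6 is joined to C9 by a single bond. C9 is a carbonyl carbon, with a double bond to O1 and single bonds to N6 and to its phenyl ring. O1 is terminal, bonded to C9 alone. The molecule holds another triple bond, in the cyano group at the para position of the ring on C3. That group is drawn the same on both sides of the arrow, and so is the phenyl ring on C9.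

The chain ends are C3 and O1, and C3-O1 forms. That is the one new bond, and no bond between two atoms breaks. Writing the product ring with localised bonds, C9-O1 drops to a single bond, N6-C9 rises to a double bond, and C3-N5 goes from triple to double.

What is new in the product is a five-membered ring in which oxygen bridges C3 and C9, each carbon still bearing its aryl ring, and the formal charges are gone. No atom is gained or lost and no hydrogen moves, so the two structures are isomers.

On geometries from B3LYP-D3(BJ)/def2-SVP throughout: electronic energies in the gas phase, with barriers from the reactant at its lowest located minimum. This step's barrier reads 8.1 kcal/mol at M06-2X/def2-TZVP and 4.8 kcal/mol at ωB97M-V/def2-TZVP, a move by -3.3 kcal/mol. Its class, 44 steps computed alike, has a median of -3.3 kcal/mol for that change, with eight of ten from -3.6 kcal/mol to -3.2 kcal/mol: this step lies inside that span. What to allow for on a next step of this class computed alike: 0.3 kcal/mol around the barrier at M06-2X/def2-TZVP with the class's median added, as in eight of ten or more of these steps. For this step too the sum came within the allowance: 4.8 kcal/mol, 0.0 kcal/mol from its barrier at ωB97M-V/def2-TZVP.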